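`CC(=O)[C:4]#[N+:7][O-:8].CS[C:3]#[C:6]C`

An acetyl group sits on C4, the carbon end of the nitrile oxide unit, while a methylsulfanyl group sits on C3 and a methyl group on C6, the two ends of the alkyne, in the reaction `CC(=O)[C:4]#[N+:7][O-:8].CS[C:3]#[C:6]C>>CS[c:3]1[o:8][n:7][c:4](C(C)=O)[c:6]1C`. The step drawn here, read from left to right, is a 1,3-dipolar cycloaddition of a nitrile oxide to an alkyne. In `CC(=O)[C:4]#[N+:7][O-:8]` the three reacting atoms run in a chain from C4 through N7 to O8. C4 is triply bonded to N7, N7 carries a formal positive charge, and O8, singly bonded to N7, carries a formal negative charge. The acetyl group is attached to C4 through its carbonyl carbon, and its carbon-oxygen double bond stands outside the list of changing bonds. In `C[C:6]#[C:3]SC` the triple bond joins C3 and C6, and neither alkyne carbon bears a hydrogen. C3 is attached to the sulfur atom of the methylsulfanyl group, and C6 to the carbon of the methyl group. Neither reactant holds a ring as drawn. The two ends of the alkyne bear different groups, and the reaction as drawn pairs them in one particular way: C4-C6 forms at the methyl-bearing alkyne carbon, and O8-C3 forms at the sulfur-bearing one. At the saddle point the reacting atoms C3, C4, C6, N7 and O8 form a ring of five atoms. The product `CS[c:3]1[o:8][n:7][c:4](C(C)=O)[c:6]1C` is a neutral five-membered ring in which C4-N7 and C6-C3 each drop to a double bond, and C3 now bears both ring oxygen and sulfur. Electronic energies in the gas phase, barriers from the separated molecules; both levels on geometries from B3LYP-D3(BJ)/def2-SVP. Between M06-2X/def2-TZVP and ωB97M-V/def2-TZVP this step's barrier moves by -1.1 kcal/mol: from 13.6 kcal/mol to 12.5 kcal/mol. Among the 107 steps of its class computed alike the median move is -2.9 kcal/mol; between -3.8 kcal/mol and -1.5 kcal/mol lie eight of ten: this step lies over the upper end of that span. The barrier at M06-2X/def2-TZVP with the class's median added came within 1.4 kcal/mol of the barrier at ωB97M-V/def2-TZVP in eight of ten or more of these steps: allow for as much on a next step of the class. Held against this step: the sum, 10.7 kcal/mol, lies 1.8 kcal/mol from the barrier at ωB97M-V/def2-TZVP, 12.5 kcal/mol: outside the allowance.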